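At the reactant end of the path every bond of the sultine is still in place, and the molecule is `O=[S@:2]1[CH2:1][CH:7]=[CH:4][C@@H:6](c2ncco2)[O:8]1`. Its six-membered ring runs through S2, C1, C7, C4, C6 and O8. S2 is a stereocentre that carries one further oxygen outside the ring, and it is joined to the methylene carbon C1 and to the ring oxygen O8. C1 is joined to C7, C7 is double-bonded to C4, and C4 is joined to C6. C6, a second stereocentre, holds one hydrogen and the oxazole ring, which it binds through the carbon that lies between nitrogen and oxygen, and C6 closes the six-membered ring to O8.

The step as drawn is `O=[S@:2]1[CH2:1][CH:7]=[CH:4][C@@H:6](c2ncco2)[O:8]1>>O=[S:2]=[O:8].c1coc(/[CH:6]=[CH:4]\[CH:7]=[CH2:1])n1`. The step drawn here, read from left to right, is a retro-hetero-Diels-Alder loss of sulfur dioxide from a sultine to a diene.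

Reading the two sides against each other, two bonds break, C1-S2 and C6-O8. S2 and O8 go off as sulfur dioxide, in which O8-S2 rises to a double bond. C1, C7, C4 and C6 stay in one chain of four carbons: C1-C7 rises to a double bond, C4-C6 rises to a double bond, and C7-C4 drops to a single bond. The oxazole ring stays on C6 in the diene.

Two conventions hold from here on. The level is B3LYP-D3(BJ)/def2-SVP in the gas phase and the energies are given in electronic energy, unless something else is named; a barrier is counted from the minimum at the reactant end of the path. The transition state computed for this step is the exo one. By bond order is meant the Wiberg bond order in the IAO basis, by charge the IAO charge.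

How long are C1-S2 and C6-O8 near the start of the stretch in which the bonds change? 1% into the stretch of the path in which the bonds change, the electronic energy at B3LYP-D3(BJ)/def2-SVP in the gas phase stands at 2.9 kcal/mol above the minimum at the reactant end of the path; C1-S2 is 1.98 Å long (bond order 0.76), C6-O8 is 1.50 Å long (0.86).

How high is the saddle point that separates the sultine from sulfur dioxide and the diene? The calculation gives a barrier in electronic energy above the minimum at the reactant end of the path at B3LYP-D3(BJ)/def2-SVP in the gas phase that comes to 16.4 kcal/mol. Beside it stands a barrier in electronic energy above the minimum at the reactant end of the path at ωB97M-V/def2-TZVP//B3LYP-D3(BJ)/def2-SVP in the gas phase that comes to 24.0 kcal/mol.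

Where on the way does the transition state lie? The transition state comes at 31% of the stretch of the path in which the bonds change. The two breaking bonds have made 50% of their change in bond order at the transition state, on average: by that measure (under 40% early, over 60% late) it is central; where it lies on the way, in per cent of the stretch, is another measure. The path has a single stage.

What remains of C1-S2 and C6-O8 at the midpoint of the stretch? 50% into the stretch of the path in which the bonds change, the electronic energy at B3LYP-D3(BJ)/def2-SVP in the gas phase stands at 12.6 kcal/mol above the minimum at the reactant end of the path; C1-S2 is 2.39 Å long (bond order 0.28), C6-O8 is 2.25 Å long (0.15). At 50% of that stretch the path is not yet at its end: the energy there lies 13.1 kcal/mol above the minimum at the product end of the path. The step as a whole has a -0.5 kcal/mol reaction energy in electronic energy between the minima at the two ends of the path at B3LYP-D3(BJ)/def2-SVP in the gas phase.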